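In `C[S@:2](=[O:1])[C:4](C)(C)[CH3:3]>>C[S:2][OH:1].C[C:4](C)=[CH2:3]`, the bond to be made is H3-O1, and the bonds to be broken are H3-C3 and C4-S2. The step drawn here, read from left to right, is a sulfoxide syn elimination. The reactant is tert-butyl methyl sulfoxide, and S2, a stereocentre as drawn, carries a methyl group, O1 and C4. C4 is the tert-butyl carbon; besides S2 it bears two methyl groups and C3, a methyl carbon that holds H3. The sulfur-oxygen bond is drawn double in the reactant and single in the product. One product is methanesulfenic acid, with S2 bonded to a methyl group and to O1, and O1 bonded to the former H3. The other product is isobutene, in which C3-C4 rises to a double bond, with C3 a methylene end and C4 carrying two methyl groups. Barriers are told in electronic energy, at B3LYP-D3(BJ)/def2-SVP; a barrier is counted from the reactant at its lowest located minimum; every structure stays as optimised in the gas phase; a solvent model changes the energy alone. From the gas phase to a conductor-like polarizable continuum model of toluene this step's barrier goes from 22.4 kcal/mol to 23.6 kcal/mol; the shift with the change of medium is +1.2 kcal/mol. In the class as counted, 106 steps, the shifts centre on a median of +1.1 kcal/mol, with eight of ten inside +0.4 kcal/mol to +1.6 kcal/mol; this step, itself counted, lies within that span. For a further step that belongs to this class, add 1.1 kcal/mol to its barrier in the gas phase to estimate the one in the conductor-like model of toluene; the margin that goes with the estimate is 0.7 kcal/mol (so far does the span reach from its median); such a margin leaves the continuum model's own error aside; more than half of the median shift is margin here (0.7 kcal/mol of 1.1 kcal/mol): the direction carries to a further step, the size much less so. On the present step 22.4 kcal/mol plus 1.1 kcal/mol comes out at 23.5 kcal/mol; the barrier computed in the conductor-like model of toluene is 23.6 kcal/mol, so that 0.1 kcal/mol lies between the two, inside the margin; with nothing added the gap would be 1.2 kcal/mol. B3LYP-D3(BJ)/def2-SVP puts this step's gas-phase barrier too low: on the same geometries ωB97M-V/def2-TZVP gives 35.1 kcal/mol.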